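As drawn, the diene `O=[N+]([O-])/[CH:7]=[CH:9]/[CH:8]=[CH2:3]` carries a nitro group on its terminus C7, while the other terminus, C3, is an unsubstituted methylene end. The alkene `N#C/[CH:6]=[CH:1]\C#N` bears one cyano group on each of C6 and C1, both on one side of the double bond. The step joins the two molecules to `N#C[C@H:6]1[CH2:3][CH:8]=[CH:9][C@H:7]([N+](=O)[O-])[C@H:1]1C#N`. C3-C6 forms and C7-C1 forms. C8-C9 rises to a double bond inside the new cyclohexene, while C7-C9, C3-C8 and C1-C6 drop to single bonds. At the exo transition state the reacting atoms make up a ring of six atoms.

From the structures one would expect an awkward pairing. The forecaster reasoned that both partners carry electron-withdrawing groups, so that the orbital match between them should be poor. It reasoned that the barrier should therefore lie above that of an unsubstituted diene with an unsubstituted alkene. For the reaction energy, the forecaster argued that turning two pi bonds into two sigma bonds should release much energy. It thought that the loss of conjugation of the nitro and cyano groups would temper this release, and that three neighbouring substituents on the ring would temper it too.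

Before any energy is quoted its convention has to be fixed: the level is ωB97M-V/def2-TZVP//B3LYP-D3(BJ)/def2-SVP in the gas phase and the energies are given in electronic energy, unless something else is named; a barrier is counted from the separated molecules. For this saddle point the calculation gives a 21.3 kcal/mol barrier in electronic energy above the separated molecules at ωB97M-V/def2-TZVP//B3LYP-D3(BJ)/def2-SVP in the gas phase. On the height of the step, the blind forecast of 26.0 kcal/mol for the barrier in electronic energy above the separated molecules at ωB97M-V/def2-TZVP//B3LYP-D3(BJ)/def2-SVP in the gas phase lies 4.7 kcal/mol over the calculated value. The two sides are separated by a reaction energy in electronic energy between the separate, relaxed molecules of the two sides at ωB97M-V/def2-TZVP//B3LYP-D3(BJ)/def2-SVP in the gas phase that comes to -46.7 kcal/mol. The blind forecast of -36.0 kcal/mol for the reaction energy in electronic energy between the separate, relaxed molecules of the two sides at ωB97M-V/def2-TZVP//B3LYP-D3(BJ)/def2-SVP in the gas phase lies 10.7 kcal/mol over the calculated value.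

The same saddle point can be quoted in other kinds of energy. With the vibrational ground state included, going from electronic energy to electronic energy with zero-point energy at B3LYP-D3(BJ)/def2-SVP in the gas phase raises the barrier, counted from the separated molecules, by 1.6 kcal/mol. The enthalpy of activation is the difference in enthalpy between the transition state and the reactants, that is, the electronic energy with zero-point and thermal terms added. In that kind the computed value is a 22.2 kcal/mol barrier in enthalpy above the separated molecules at ωB97M-V/def2-TZVP//B3LYP-D3(BJ)/def2-SVP in the gas phase. The free energy comes next, with a 35.8 kcal/mol barrier in free energy (harmonic, 1 atm) above the separated molecules at ωB97M-V/def2-TZVP//B3LYP-D3(BJ)/def2-SVP in the gas phase. Treating the low modes differently leads to a 36.5 kcal/mol barrier in free energy (low modes after Grimme, 1 atm) above the separated molecules at ωB97M-V/def2-TZVP//B3LYP-D3(BJ)/def2-SVP in the gas phase. A change of standard state yields a 34.0 kcal/mol barrier in free energy (harmonic, 1 M) above the separated molecules at ωB97M-V/def2-TZVP//B3LYP-D3(BJ)/def2-SVP in the gas phase.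

The level of theory remains to be varied: on the geometries optimised at B3LYP-D3(BJ)/def2-SVP, the saddle point's and those of the minima on both sides, the barrier in electronic energy above the separated molecules in the gas phase comes to 15.1 kcal/mol at B3LYP-D3(BJ)/def2-SVP, 13.2 kcal/mol at PBE0-D3(BJ)/def2-SVP, 21.2 kcal/mol at ωB97X-D/6-311+G(d,p) and 21.3 kcal/mol at ωB97M-V/def2-TZVP. Against the level of the geometry, in electronic energy in the gas phase, the change from B3LYP-D3(BJ)/def2-SVP to PBE0-D3(BJ)/def2-SVP//B3LYP-D3(BJ)/def2-SVP lowers the barrier, counted from the separated molecules, by 1.9 kcal/mol. Likewise, in electronic energy in the gas phase, the change from B3LYP-D3(BJ)/def2-SVP to ωB97X-D/6-311+G(d,p)//B3LYP-D3(BJ)/def2-SVP raises the barrier, counted from the separated molecules, by 6.1 kcal/mol.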